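The bonds that have to be made and broken are all there in `C[C@@H:1](C1OCCO1)[C:8](=O)[CH:4]=[N+:9]=[N-:3]>>C[C@@H:1](C1OCCO1)[CH:4]=[C:8]=O.[N:9]#[N:3]`. C1-C4 forms, C1-C8 breaks and C4-N9 breaks. What else changes? C8-C4, a single bond on the left as drawn, is a double bond on the right, and N9-N3, double on the left, is triple on the right.

Now read the left side atom by atom, as you would at the board. What do you have? C1 is a stereocentre: it carries a hydrogen, a methyl group, the acetal carbon of a five-membered dioxolane ring, and C8. C8 is a ketone carbon, with its oxygen and with C4 as its other neighbour. C4 carries one hydrogen and a double bond to N9. N9 bears the formal plus charge, and N3, at the end of the chain, bears the formal minus charge. So you are looking at a diazo ketone, with the diazo group on the carbon next to the carbonyl.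

And the right side? You find two molecules. N9 and N3 have gone off as a nitrogen molecule, and C4-N9 is lost. C1 has shifted from C8 to C4, so C4 now has C1 as its neighbour. C8 keeps its oxygen and C4 and has no other partner, which gives a ketene with two cumulated double bonds, C8-C4 and the carbon-oxygen bond. The methyl group and the dioxolane ring stay on C1, and in the drawing C4 takes the place of C8 at the stereocentre, with the arrangement kept. Neither product is drawn with a formal charge.

All of this belongs to one step, with one saddle point between the diazo ketone and the two products. How high is it?

No structure was relaxed in a solvent: each number there rests on single points at the gas-phase geometries and is set against the gas phase; energies are electronic, at B3LYP-D3(BJ)/def2-SVP, the barrier counted from the minimum at the reactant end of the path; 0.5 kcal/mol or less counts as about the same. For this step the calculation finds a barrier of 42.5 kcal/mol in the gas phase. With the conductor-like model, acetonitrile lowers the barrier by 0.3 kcal/mol; toluene lowers it by 0.2 kcal/mol: both count as about the same as in the gas phase. With SMD, acetonitrile raises the barrier by 0.4 kcal/mol; toluene raises it by 0.8 kcal/mol: the first counts as about the same as in the gas phase. Between the conductor-like model and SMD the barrier differs most for toluene: by 1.0 kcal/mol, SMD's being the higher. By charge is meant the IAO charge. The labelled atoms are C1, the stereocentre; C8, the ketone carbon; C4, the diazo carbon; and N9 and N3, the two nitrogens; at them C1-C4 forms, C1-C8 and C4-N9 break, and C8-C4 and N9-N3 change their bond order. The labelled atoms bear 0.33 e less charge, whatever its sign, at the transition state than at the reactant end of the path. Take 100 steps computed alike whose labelled atoms bear over 0.10 e less charge, signs aside, at the transition state: acetonitrile in the conductor-like model lowers the barrier in 31 of them, leaves it about the same in 35 and raises it in 34; this step is among the 35 with about the same barrier; in SMD acetonitrile leaves this step's barrier about the same. With the geometries unchanged, a better level, ωB97M-V/def2-TZVP, gives this step a gas-phase barrier of 32.5 kcal/mol.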